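The question is how the two possible orientations in the addition of `[CH2:6]=[S+:8][O-:7]` to `C[C:4]#[C:3]CC#N` compare in their transition states, barriers and products.

Both carbons of the triple bond carry a carbon substituent. C4 bears a methyl group, and C3 bears a methylene group that carries the cyano group. In the other molecule, the methylene end C6 is doubly bonded to the positively charged S8, and S8 in turn carries the negatively charged O7. C6 and O7 are the two atoms that must bond to the triple bond, with S8 between them, and the ring that closes has five atoms.

The fork lies in which end goes to which carbon. Path 2, `[CH2:6]=[S+:8][O-:7].C[C:4]#[C:3]CC#N>>C[C:4]1=[C:3](CC#N)[CH2:6][S:8][O:7]1`, forms C6-C3 and O7-C4, and this puts the oxygen on the carbon with the methyl group. Path 1, `[CH2:6]=[S+:8][O-:7].C[C:4]#[C:3]CC#N>>C[C:4]1=[C:3](CC#N)[O:7][S:8][CH2:6]1`, forms C6-C4 and O7-C3, and this puts the oxygen on the carbon with the cyano-bearing side chain. On each path C6-S8 drops to a single bond. In both drawn products, C3 and C4 are joined by a double bond and the cyano group stands outside the ring.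

Three questions are open. What do the two transition states look like? How high is each barrier? Do the two paths differ in charge at the saddle point?

On path 2 the reacting atoms form a ring of five atoms at the transition state, with lengths of 2.15 Å for C6-C3 and 2.27 Å for O7-C4 at the transition state of path 2. Path 1 also has a ring of five reacting atoms, and its optimised structure shows lengths of 2.18 Å for C6-C4 and 2.23 Å for O7-C3 at the transition state of path 1.

Now the energies: unless something else is named, an energy here is an electronic energy at ωB97M-V/def2-TZVP on geometries from B3LYP-D3(BJ)/def2-SVP in the gas phase and a barrier is counted from the separated molecules. For the two barriers, the calculation has this result: the barrier in electronic energy above the separated molecules at ωB97M-V/def2-TZVP//B3LYP-D3(BJ)/def2-SVP in the gas phase on path 2, 21.7 kcal/mol, and that on path 1, 21.5 kcal/mol, are about the same. Put as a gap, the barrier in electronic energy above the separated molecules at ωB97M-V/def2-TZVP//B3LYP-D3(BJ)/def2-SVP in the gas phase of path 1 and that of path 2 lie 0.2 kcal/mol apart, which counts as about the same. As the verdict on the two barriers, path 1 and path 2 lie too close to name a winner.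

What can be said of the two saddle points beyond their barriers? Bond orders are Wiberg bond orders in the IAO basis and charges are IAO charges, at B3LYP-D3(BJ)/def2-SVP. As to their position along the paths, the transition state is early in both paths. On the two ends of `[CH2:6]=[S+:8][O-:7]`, the two paths are about the same in the charge on C6 and the charge on O7, all at the transition state.

That leaves the carbons of the triple bond, where the two paths swap partners. On path 2, C3 is the carbon bonding to C6 and C4 the one bonding to O7, and the optimised structure carries a charge of -0.10 e on C3 at the transition state of path 2 and a charge of 0.06 e on C4. On path 1, C4 is the carbon bonding to C6 and C3 the one bonding to O7, and here the structure carries a charge of -0.05 e on C4 at the transition state of path 1 and a charge of 0.02 e on C3.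

Beyond the transition states lie the two ring products, and for them the reaction energy in electronic energy between the separate, relaxed molecules of the two sides at ωB97M-V/def2-TZVP//B3LYP-D3(BJ)/def2-SVP in the gas phase on path 1, -51.4 kcal/mol, is higher than that on path 2, -54.1 kcal/mol. Finally, in the calculation the barrier in electronic energy above the separated molecules at B3LYP-D3(BJ)/def2-SVP in the gas phase on path 2, 11.3 kcal/mol, and that on path 1, 11.3 kcal/mol, are about the same.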